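Student: How high is the barrier for moving the allyl group from oxygen to carbon in this silyl ketene acetal, and how far off was a guess made from the drawing alone?

Let us begin with what the forecaster could see. It had the two structures, `C[Si](C)(C)O[C:2]([O:7][CH2:5][CH:9]=[CH2:3])=[CH2:8]` and `C[Si](C)(C)O[C:2](=[O:7])[CH2:8][CH2:3][CH:9]=[CH2:5]`, the list of bonds that change, and the method and medium that were asked about. It had no energy, no distance and no bond order from any calculation.

The drawing itself already says a good deal. C8-C3 forms and O7-C5 breaks. C2-O7 rises to a double bond, and so does C5-C9. C8-C2 drops to a single bond, and so does C9-C3. The atoms C2, O7, C5, C9, C3 and C8 make a ring of six atoms at the transition state, in a chair shape. C2 also bears the siloxy group.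

From there the forecaster reasoned as follows. It thought that the siloxy oxygen would push electron density toward C8 and would steady the positive character developing at C2. The forecaster expected a strong driving force, since a carbonyl group would replace a carbon-carbon double bond. It reasoned that a rearrangement with such a driving force and such a donor should reach its saddle point before the midpoint. The new carbon-carbon contact was therefore expected to be still long there, and the carbon-oxygen bond was expected to be stretched only moderately. The forecaster also held that the donor should pull the barrier below that of a plain allyl vinyl ether.

Now the calculation, geometry first. The saddle point it finds has C8-C3 at 2.44 Å and O7-C5 at 1.85 Å at the transition state, with a single imaginary frequency of 484i cm-1. For scale, the calculation gives an O7-C5 distance of 1.43 Å at the reactant end of the path and a C8-C3 distance of 1.54 Å at the product end of the path.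

A note before the electronic picture: bond orders are Wiberg bond orders in the IAO basis and charges are IAO charges, at B3LYP-D3(BJ)/def2-SVP. The calculation gives a bond order of 0.27 for C8-C3 at the transition state and a bond order of 0.49 for O7-C5. Expressed as progress, on average the two forming and breaking bonds stand at 37% of their change in bond order. As for the course of the path, the path has a single stage.

Then the energies, and a convention for them: what follows is electronic energy at ωB97M-V/def2-TZVP on geometries from B3LYP-D3(BJ)/def2-SVP in the gas phase wherever nothing else is named, with each barrier counted from the reactant at its lowest located minimum. The climb comes out as a 25.2 kcal/mol barrier in electronic energy above the reactant at its lowest located minimum at ωB97M-V/def2-TZVP//B3LYP-D3(BJ)/def2-SVP in the gas phase. On the other side the calculation gives a reaction energy of -34.1 kcal/mol in electronic energy between the separate, relaxed molecules of the two sides at ωB97M-V/def2-TZVP//B3LYP-D3(BJ)/def2-SVP in the gas phase. The choice of method matters for the height: the same saddle point gives a barrier in electronic energy above the reactant at its lowest located minimum in the gas phase of 21.1 kcal/mol at B3LYP-D3(BJ)/def2-SVP, 19.5 kcal/mol at B3LYP-D3(BJ)/def2-TZVP, 27.8 kcal/mol at M06-2X/def2-SVP, 26.1 kcal/mol at M06-2X/def2-TZVP and 25.2 kcal/mol at ωB97M-V/def2-TZVP.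

That leaves the guesses, one at a time. On the place of the saddle point along the path: the blind forecast that the transition state would be early holds: this is an early transition state. On the new carbon-carbon contact: the blind forecast of 2.30 Å for C8-C3 at the transition state came out 0.14 Å too short, which counts as a hit. On the carbon-oxygen bond: the forecast of 2.00 Å for O7-C5 came out 0.15 Å too long, which counts as a hit. On the height of the climb: the blind forecast of 20.0 kcal/mol for the barrier in electronic energy above the reactant at its lowest located minimum at ωB97M-V/def2-TZVP//B3LYP-D3(BJ)/def2-SVP in the gas phase came out 5.2 kcal/mol too low.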